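Read as drawn, `C[C:9]#[N+:5][O-:7].CCN(C)[C:1]#[N:3]>>CCN(C)[c:1]1[o:7][n:5][c:9](C)[n:3]1` places a methyl group on C9 of one molecule and, on C1 of the other, a nitrogen that bears an ethyl and a methyl group.

As drawn, from left to right, this step is a 1,3-dipolar cycloaddition of a nitrile oxide to a cyano group.

In the nitrile oxide, C9 is triple-bonded to N5, which carries a formal positive charge and is joined to O7, which carries a formal negative charge. The cyano group of the other molecule has its carbon, C1, triple-bonded to N3, a terminal nitrogen with no substituent. Two bonds form: C9-N3 joins the methyl-bearing carbon of the nitrile oxide to the cyano nitrogen, and O7-C1 joins the oxygen of the nitrile oxide to the cyano carbon. C9-N5 and N3-C1 are each drawn as triple bonds in the reactants and as double bonds in the Kekulé form of the product. In the product no atom carries a formal charge, and C1, O7, N5, C9 and N3 stand in one ring of five atoms.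

Each barrier stands above the separated molecules; one level serves throughout, B3LYP-D3(BJ)/def2-SVP, and the energies are electronic; the geometries are those optimised in the gas phase, and a solvent model enters by single-point energies on them. In the gas phase this step's barrier is 8.2 kcal/mol; in a conductor-like polarizable continuum model of acetonitrile it is 13.7 kcal/mol, and the shift is +5.5 kcal/mol. Taking the 66 counted steps of the class together, the same change of medium shifts the barrier by +3.7 kcal/mol in the median, and by +2.7 kcal/mol to +5.1 kcal/mol in eight of ten; this step belongs to those counted and lies above that span. With a further step of the class in view, its barrier in the gas phase plus 3.7 kcal/mol stands for the one in the conductor-like model of acetonitrile; the margin on that is 1.4 kcal/mol, the farthest that the span runs from its median; that margin is on the change of medium alone. With this step's own numbers the rule reads 8.2 kcal/mol plus 3.7 kcal/mol, or 11.9 kcal/mol; computed in the conductor-like model of acetonitrile, the barrier is 13.7 kcal/mol, and that leaves 1.8 kcal/mol, outside the margin; without the 3.7 kcal/mol of the rule the gap is 5.5 kcal/mol.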